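Which bonds change in `O=[C:4]1[CH2:3][C:1](c2ccc(Br)cc2)=[CH:8][CH2:9][O:5]1>>O=[C:4]=[O:5].Brc1ccc([C:1](=[CH2:3])[CH:8]=[CH2:9])cc1`, and how high is the barrier of this step?

Start with the reactant as drawn. It is a six-membered ring of five carbons and one oxygen, closed through an ester group: C4 carries the carbonyl oxygen, which has no label, and is bonded to the ring oxygen O5 on one side and to C3 on the other. C3 is a methylene that links C4 to C1. C1 carries a phenyl ring with bromine at the para position, and the ring's one carbon-carbon double bond joins C1 to C8. C8 bears one hydrogen and is bonded to C9, a second methylene, which is also bonded to O5. Apart from the carbonyl oxygen, the phenyl ring on C1 is the one substituent on the six-membered ring; C3, C8 and C9 bear hydrogens alone.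

As drawn, from left to right, this step is a retro-hetero-Diels-Alder loss of carbon dioxide from a 3,6-dihydro-2-pyranone to a diene.

Two single bonds of the ring break: C3-C4 and C9-O5. These are the two links that tie C4 and O5 to the carbon chain, and with both gone the ring is open. Four further bonds change order. O5-C4 rises to a double bond, C3-C1 rises to a double bond, C8-C9 rises to a double bond, and C1-C8 drops to a single bond. Every hydrogen stays on the carbon that bore it, and the bromophenyl group stays on C1. The products are carbon dioxide `O=[C:4]=[O:5]`, where C4 now bears two double bonds to oxygen, and the diene `Brc1ccc([C:1](=[CH2:3])[CH:8]=[CH2:9])cc1`, where C3 and C9 are now methylene ends.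

B3LYP-D3(BJ)/def2-SVP, gas phase, for energies, geometries and harmonic frequencies alike; in this class one molecule passes through the saddle point, and both barriers count from the reactant at its lowest located minimum. Added here is the change in zero-point energy, the energy that a molecule's vibrations keep even at absolute zero. In electronic energy 36.7 kcal/mol, with zero-point energy 34.4 kcal/mol: this reaction's correction comes to -2.3 kcal/mol. Four in five of 491 counted reactions of the class show a correction from -2.8 kcal/mol to -2.1 kcal/mol, median -2.5 kcal/mol. Taking 2.5 kcal/mol off the electronic barrier of each of these reactions gave the one with zero-point energy to within 0.4 kcal/mol in at least four cases in five: the margin to keep. Here: 34.2 kcal/mol with the median correction, 34.4 kcal/mol by the calculation: 0.2 kcal/mol apart, inside the margin.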